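Question: for the rearrangement `C[C:8](N)(O)[C:1](C)(N)[CH2:2][OH:5]>>C[C:8](N)(O)[CH2:2][C:1](C)(N)[OH:5]`, how did a forecast made from the structures alone compare with the calculation on the barrier, on the lengths of the two forming bonds and on the position of the transition state?

The forecaster could see the two drawn structures, the list of bonds that change, the level and the medium. It could see no energy, no length and no bond order. The drawing itself says this much. In `C[C:8](N)(O)[C:1](C)(N)[CH2:2][OH:5]`, C8 is bonded to C1, and the hydroxyl oxygen O5 sits on the methylene carbon C2. In `C[C:8](N)(O)[CH2:2][C:1](C)(N)[OH:5]`, C8 is bonded to C2 and O5 to C1. So C8-C2 forms, C1-O5 forms, C8-C1 breaks and C2-O5 breaks, while the link between C1 and C2 stays. The four reacting atoms make a ring of four atoms at the transition state.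

The forecaster pictured two groups crossing the link between C1 and C2 in opposite directions, each bridging both carbons on the way. It reasoned that the hydroxyl group, with its lone pairs, should bridge with ease, so that its partial bond to C1 would be stretched only moderately. The carbon group C8 was thought to be a poor bridging group for want of a lone pair, so its partial bond to C2 should be the longer of the two forming contacts. The forecaster thought that the amino group on C1 and the amino and hydroxyl groups on C8 would trim the cost only somewhat. A four-centre exchange of this sort should in the forecaster's view remain costly even with that help. The forecaster also assumed that the two ends of the path would lie close in energy, and from this it inferred that the transition state should sit midway between them.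

Now the optimised saddle point, beginning with the carbon migration. The calculation finds C8-C2 measuring 2.14 Å at the transition state; the forecast of 2.20 Å for C8-C2 was 0.06 Å too long, which counts as a hit. For the oxygen contact the same structure has C1-O5 measuring 2.35 Å. The forecast of 2.02 Å for C1-O5 was 0.33 Å too short. The two breaking bonds complete the ring, with C8-C1 measuring 2.50 Å and C2-O5 measuring 1.94 Å.

The energy comes next, and it needs a convention: unless something else is named, an energy here is an electronic energy at ωB97M-V/def2-TZVP on geometries from B3LYP-D3(BJ)/def2-SVP in the gas phase, and a barrier is counted from the minimum at the reactant end of the path. The climb from `CC(N)(O)C(C)(N)CO` to the saddle point is a barrier in electronic energy above the minimum at the reactant end of the path at ωB97M-V/def2-TZVP//B3LYP-D3(BJ)/def2-SVP in the gas phase that comes to 95.8 kcal/mol. On this height, the blind forecast of 52.0 kcal/mol for the barrier in electronic energy above the minimum at the reactant end of the path at ωB97M-V/def2-TZVP//B3LYP-D3(BJ)/def2-SVP in the gas phase was 43.8 kcal/mol too low.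

What remains is where the saddle point lies along the path. A word on definitions is needed here: charges are IAO charges and bond orders are Wiberg bond orders in the IAO basis, at B3LYP-D3(BJ)/def2-SVP. Bond by bond, C8-C1 stands at 85% of its change in bond order at the transition state, and C2-O5 stands at 65% of its change in bond order. For the forming pair, C8-C2 stands at 38% of its change in bond order, and C1-O5 stands at 10% of its change in bond order. On average the four forming and breaking bonds stand at 49% of their change in bond order. As to the position, the blind forecast that the transition state would be central holds: the transition state is central.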